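`COC(=O)O[C:1]1=[C:5](Cl)[C:2](=[O:6])[C:4](=[O:8])[O:7]1`

Carbonyl oxygens O6 and O8 sit on the neighbouring ring carbons C2 and C4, chlorine sits on C5 next to C2, and a methyl carbonate group sits on C1 through one of its oxygens: `COC(=O)O[C:1]1=[C:5](Cl)[C:2](=[O:6])[C:4](=[O:8])[O:7]1>>COC(=O)O[C:1]([C:5](Cl)=[C:2]=[O:6])=[O:7].[C-:4]#[O+:8]`.

As drawn, from left to right, this step is a loss of carbon monoxide from a furan-2,3-dione to an alpha-oxoketene.

What stands on the left? The left side holds one molecule with a five-membered ring. O7 links C1 and C4 in that ring, and C1-C5 is its carbon-carbon double bond.

What stands on the right? Two molecules stand there. One is the open-chain alpha-oxoketene, in which C1 carries O7 as a carbonyl oxygen, the methyl carbonate oxygen and C5, while C5 carries chlorine and the ketene carbon C2, which ends in O6. The other is carbon monoxide, made of C4 and O8, drawn with a formal minus charge on C4 and a formal plus charge on O8.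

Which bonds are gone? O7-C4 breaks and C4-C2 breaks. These are the two links of C4 to the ring, and O8 remains its one partner.

Which bonds are new? No pair of atoms unbonded on the left is bonded on the right. C1-O7 rises to a double bond, C2-C5 rises to a double bond, C4-O8 rises to a triple bond, and C5-C1 drops to a single bond.

One set of geometries, optimised at B3LYP-D3(BJ)/def2-SVP, serves both levels; all energies are electronic energies in the gas phase; reaction energies are differences between the separate, relaxed molecules of the two sides. The reaction energy of this step is 10.2 kcal/mol at B3LYP/def2-SVP, 13.3 kcal/mol at B3LYP-D3(BJ)/def2-SVP; the shift is +3.1 kcal/mol. Within the class, over 350 counted steps, the shift has its median at +3.0 kcal/mol; +2.6 kcal/mol to +3.2 kcal/mol holds eight of ten; this step, one of those counted, lies inside that span. For a further step of this class, add 3.0 kcal/mol to the value at B3LYP/def2-SVP, and the result estimates its reaction energy at B3LYP-D3(BJ)/def2-SVP, usually to within 0.4 kcal/mol, as far as that span reaches from the median; such a margin covers the move from one level to the other and says nothing of the error left at the second. This step by the rule: 10.2 kcal/mol plus 3.0 kcal/mol comes to 13.2 kcal/mol; at B3LYP-D3(BJ)/def2-SVP the calculation gives 13.3 kcal/mol; the difference, 0.1 kcal/mol, is inside the margin.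

How often such an estimate holds was counted on some computed cases of the class; for further cases it may hold less often.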